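`CO[C:1]([CH:7]=[CH2:6])=[CH2:2].C[C:4](c1ccccc1)=[S:3]`

Let's start with the ring of six atoms in which the bonds change. Walk round it with me: C1, C2, C4, S3, C6, C7, and back to C1. Here is the step as drawn: `CO[C:1]([CH:7]=[CH2:6])=[CH2:2].C[C:4](c1ccccc1)=[S:3]>>CO[C:1]1=[CH:7][CH2:6][S:3][C@@:4](C)(c2ccccc2)[CH2:2]1`.

As drawn, from left to right, this step is a hetero-Diels-Alder reaction of a diene with a thiocarbonyl compound.

What can you read off the structures? The diene carries a methoxy group on C1. C1 is double-bonded to the methylene end C2 and single-bonded to C7, and C7 is double-bonded to the methylene end C6. In the other partner, C4 bears a methyl group and a phenyl ring and is double-bonded to S3. Two bonds form, C2-C4 and C6-S3. C4-S3 drops to a single bond, C2-C1 and C7-C6 drop to single bonds, and C1-C7 rises to a double bond. The product has a six-membered ring that holds S3, with the methoxy group still on C1. The transition state here is exo, with phenyl as the reference group.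

So how high is the barrier? What does that word even mean, when a single saddle point can be quoted as several numbers? From where do you count, and with which method?

We need a convention before any energy: unless the sentence names something else, read every energy as electronic energy at ωB97M-V/def2-TZVP on geometries from B3LYP-D3(BJ)/def2-SVP in the gas phase and every barrier as measured from the separated molecules. On that convention the calculation gives a barrier of 13.8 kcal/mol at ωB97M-V/def2-TZVP//B3LYP-D3(BJ)/def2-SVP in the gas phase, in electronic energy, above the separated molecules.

Where does the count start? Two partners offer you two zeros: the separated molecules and the complex that they form. Switch to the other zero and you have a barrier of 17.8 kcal/mol at ωB97M-V/def2-TZVP//B3LYP-D3(BJ)/def2-SVP in the gas phase, in electronic energy, above the complex of the two partners. How far apart do the two zeros lie on the method that produced the geometries? Counted from the complex of the two partners the barrier in electronic energy at B3LYP-D3(BJ)/def2-SVP in the gas phase is 5.4 kcal/mol higher than counted from the separated molecules. One caution: in a basis of this size each partner borrows the other's basis functions once the two are close, which lowers the complex and the transition state by a few kcal/mol against the separated molecules (basis-set superposition).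

Now turn to the method itself. What does each one make of this saddle point? Keeping the structures of the saddle point and of the minima on both sides as B3LYP-D3(BJ)/def2-SVP gave them, the barrier in electronic energy above the separated molecules in the gas phase is 7.3 kcal/mol at B3LYP-D3(BJ)/def2-SVP, 19.2 kcal/mol at B3LYP/6-31G(d), 7.0 kcal/mol at B3LYP-D3(BJ)/6-31G(d), 5.7 kcal/mol at PBE0-D3(BJ)/def2-SVP and 13.8 kcal/mol at ωB97M-V/def2-TZVP.

Take the shifts one by one. In electronic energy in the gas phase, the change from B3LYP-D3(BJ)/def2-SVP to B3LYP/6-31G(d)//B3LYP-D3(BJ)/def2-SVP raises the barrier, counted from the separated molecules, by 11.9 kcal/mol. Next, in electronic energy in the gas phase, the change from B3LYP-D3(BJ)/def2-SVP to B3LYP-D3(BJ)/6-31G(d)//B3LYP-D3(BJ)/def2-SVP moves the barrier, counted from the separated molecules, by 0.3 kcal/mol: the two values count as about the same. Lastly, in electronic energy in the gas phase, the change from B3LYP-D3(BJ)/def2-SVP to PBE0-D3(BJ)/def2-SVP//B3LYP-D3(BJ)/def2-SVP lowers the barrier, counted from the separated molecules, by 1.6 kcal/mol.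

And where does the step lead? The path has a reaction energy of -20.5 kcal/mol at B3LYP-D3(BJ)/def2-SVP in the gas phase, in electronic energy, between the minima at the two ends of the path. The step shows a reaction energy of -25.1 kcal/mol at ωB97M-V/def2-TZVP//B3LYP-D3(BJ)/def2-SVP in the gas phase, in electronic energy, between the minima at the two ends of the path.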